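How high is the climb from the left side of this reaction to the right?

The reaction as drawn is `[BH3-:3][NH3+:9].CC(C)(c1ncco1)[CH:8]=[O:4]>>[BH2:3][NH2:9].CC(C)(c1ncco1)[CH2:8][OH:4]`. As drawn, from left to right, this step is a transfer of two hydrogens from an amine borane to a carbonyl group. In what follows, partner A is `[BH3-:3][NH3+:9]`, which bears H3, B3, H9 and N9, and partner B is `CC(C)([CH:8]=[O:4])c1ncco1`, which bears O4 and C8.

Which bonds have to change? In partner A, H3 stands on B3 and H9 on N9. In partner B, O4 is double-bonded to C8. Two bonds form, H9-O4 and H3-C8, and two break, H9-N9 and B3-H3.

What stands next to the reacting atoms? C8 is attached to a carbon that carries two methyl groups and a ring. That ring has five atoms, among them one nitrogen and one oxygen.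

How long are the four bonds at the transition state? The optimised structure has 1.42 Å for H9-O4 and 1.36 Å for H3-C8 and 1.12 Å for H9-N9 and 1.38 Å for B3-H3 at the transition state, and its vibrations include a single imaginary frequency of 543i cm-1.

How far has each bond come? Here, bond orders are Wiberg bond orders in the IAO basis and charges are IAO charges, at B3LYP-D3(BJ)/def2-SVP. For the hydrogen passing from boron to carbon, B3-H3 stands at 49% of its change in bond order at the transition state, and H3-C8 stands at 47% of its change in bond order. For the hydrogen passing from nitrogen to oxygen, H9-N9 stands at 30% of its change in bond order, and H9-O4 stands at 30% of its change in bond order. Comparing the two new bonds, at the transition state, H3-C8 is further along than H9-O4.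

Where between the two ends does this structure lie? The transition state is early, and on average the four forming and breaking bonds stand at 39% of their change in bond order at the transition state.

How many stages does the path have? In the calculation, along the path the bonds change in one stage.

Which partner gives electrons? Partner A has given up 0.28 e of charge at the transition state, and partner B has taken up 0.28 e of charge at the transition state. For the carbonyl oxygen, the path starts with O4 with a charge of -0.39 e at the reactant end of the path and arrives at O4 with a charge of -0.55 e at the transition state.

Energies come next: energies are given in free energy (low modes after Grimme, 1 M) at PBE0-D3(BJ)/def2-SVP//B3LYP-D3(BJ)/def2-SVP in the gas phase and a barrier is counted from the complex of the two partners, unless something else is named.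

Which pair of frontier orbitals lies closer? Here, the gap from the HOMO of partner A to the LUMO of partner B at B3LYP-D3(BJ)/def2-SVP, 6.5 eV, is smaller than the gap from the HOMO of partner B to the LUMO of partner A at B3LYP-D3(BJ)/def2-SVP, 6.9 eV.

What does it cost to bend each partner into shape? For this pair, the electronic distortion energy of partner A at B3LYP-D3(BJ)/def2-SVP in the gas phase, 18.8 kcal/mol, and that of partner B, 19.6 kcal/mol, are about the same. Against that cost stands an electronic interaction energy of -44.0 kcal/mol between the two distorted partners at the transition state at B3LYP-D3(BJ)/def2-SVP in the gas phase.

How high is the climb, then? The calculation gives a 6.5 kcal/mol barrier at PBE0-D3(BJ)/def2-SVP//B3LYP-D3(BJ)/def2-SVP in the gas phase, in free energy (low modes after Grimme, 1 M), above the complex of the two partners.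

Where does the step end? It ends with a reaction energy of -19.2 kcal/mol at PBE0-D3(BJ)/def2-SVP//B3LYP-D3(BJ)/def2-SVP in the gas phase, in free energy (low modes after Grimme, 1 M), between the minima at the two ends of the path.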